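`c1ccc([N-:3][N+:8]#[CH:6])cc1.FC(F)(F)C[C:1]#[CH:7]>>FC(F)(F)C[c:1]1[cH:6][n:8][n:3](-c2ccccc2)[cH:7]1`

`c1ccc([N-:3][N+:8]#[CH:6])cc1.COC(=O)OC[C:1]#[CH:7]>>COC(=O)OC[c:1]1[cH:6][n:8][n:3](-c2ccccc2)[cH:7]1`

The two reactions drawn here belong to one class: read from left to right, each is a 1,3-dipolar cycloaddition of a nitrile imine to an alkyne.

One group differs between the two structures: the methylene carbon on the alkyne carries a trifluoromethyl group in the trifluoromethyl member and a methoxycarbonyloxy group in the methoxycarbonyloxy member. The rest of the drawing is the same. The nitrile imine is the same molecule in both: a phenyl ring on N3, which has the formal negative charge, then N8 with the formal positive charge, triple-bonded to C6, which has one hydrogen. The partner is a terminal alkyne in both, with C1 triple-bonded to C7; C7 has a hydrogen and C1 has the methylene carbon.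

Two bonds form, the same ones in both reactions: C6-C1 and N3-C7. No bond is drawn as breaking. C6-N8 and C1-C7, each drawn triple, drop to double bonds of the new ring.

C1 is a reacting atom, and it gains a bond. The methylene carbon is next to it and gains none. The changed group is further off: the methylene carbon stands between it and C1, and it touches no reacting atom.

Each product is a pyrazole with the ring order C1, C6, N8, N3, C7. The phenyl ring stays on N3, C6 and C7 each have a hydrogen, and C1 has the methylene carbon with its group.

The barriers are given at B3LYP-D3(BJ)/def2-SVP, in the gas phase, all of them; a barrier means, for both members, the height above the separated molecules; both kinds of energy are computed on one set of geometries, optimised at B3LYP-D3(BJ)/def2-SVP, with the harmonic frequencies from there; which barrier is the lower is said only for gaps over 1.0 kcal/mol; the free energies are for 298.15 K, each molecule taken as an ideal gas at 1 atm; at the saddle point the two molecules move as one: of two molecules' translation and rotation only one molecule's is left, and the free energy counts that loss where the electronic energy does not.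

The trifluoromethyl member comes to a barrier of 5.5 kcal/mol in electronic energy, the methoxycarbonyloxy member to one of 4.2 kcal/mol; the gap is 1.3 kcal/mol, and the lower barrier is the methoxycarbonyloxy member's.

The trifluoromethyl member's barrier stands at 17.6 kcal/mol and the methoxycarbonyloxy member's at 16.6 kcal/mol in free energy; at 1.0 kcal/mol apart the two are too close to call.

The change from electronic energy to free energy moves the trifluoromethyl member's barrier by +12.1 kcal/mol and the methoxycarbonyloxy member's by +12.4 kcal/mol: the gap (the methoxycarbonyloxy member's barrier less the trifluoromethyl member's) goes from -1.3 kcal/mol to -1.0 kcal/mol and so moves by 0.3 kcal/mol.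

Over 59 counted pairs, made of 82 reactions of this class, barriers move by 12.1 kcal/mol in the median, gaps by 0.5 kcal/mol, each taken without its sign; in eight of ten pairs the gap moves by 0.8 kcal/mol at most; the order that is called in electronic energy, in 28 pairs, stands in free energy in 20, is turned round in none and is too close to call in 8; the count takes in this pair too.

Where a further pair of the class comes in, take the gap in electronic energy as the estimate of the gap in free energy, usually to within 0.8 kcal/mol; a barrier by itself moves by 12.1 kcal/mol in the median, at least twice as far as a gap (0.5 kcal/mol); how true the harmonic treatment is lies outside these numbers.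

This pair's own move of the gap, 0.3 kcal/mol, lies within the 0.8 kcal/mol that covers eight cases of ten; the methoxycarbonyloxy member has the lower barrier in electronic energy; in free energy the two are too close to call.

How often such an estimate holds was counted on some computed cases of the class; for further cases it may hold less often.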